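`[Cl:4][C@H:9]1[CH2:6][C@@H:7]([c:5]2cc3c(c[cH:2]2)cccc3)[O:8][C@@H:3]([CH2:1]OC(C(C)C)=O)[CH2:10]1`

A: Start with the groups on the ring: an ester arm runs from C3 through C1, the chlorine Cl4 sits on C9, and a naphthyl group hangs from C7 through C5. Here is the drawing: `[Cl:4][C@H:9]1[CH2:6][C@@H:7]([c:5]2cc3c(c[cH:2]2)cccc3)[O:8][C@@H:3]([CH2:1]OC(C(C)C)=O)[CH2:10]1`

B: Which atoms move?

A: The ring atoms C3, C10, C9, C6, C7 and O8. The motion is a tetrahydropyran ring leaving its chair.

B: Where does the motion begin and end?

A: The chair is the one in which C1 on C3 is equatorial, Cl4 on C9 is equatorial and C5 on C7 is equatorial. From the chair the ring moves to a twist-boat.

B: Where do the figures come from?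

A: The origin of both energies and geometries is OrbMol v2 (a neural network potential).

B: Before those figures, how did the forecast run?

A: The forecaster reasoned that with every substituent equatorial, the starting chair had no axial contacts to lose, so each distortion had to cost energy. The basic cost was placed in eclipsing around the ring bonds in the half-chair-like region, and O8 was taken to alter that torsional cost only slightly. Flattening the ring torsions was thought to push the naphthyl group on C7 and the chlorine on C9 toward neighbouring ring hydrogens, adding a little, although rotation about C7-C5 and the flexible ester arm offered relief. In the twist-boat, the forecaster judged, the groups could not all remain equatorial, and at least one would become isoclinal, lifting the end point slightly. Against that, the ester arm might fold toward the aromatic face, or the C9-Cl4 and ring oxygen dipoles might align better. These effects were taken to cancel in part before the forecaster committed to a barrier and an end point.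

B: What did the model learn from?

A: The potential mimics ωB97M-V in def2-TZVPD.

B: Which energy scale applies?

A: Energies are gas-phase electronic energy, measured from the starting form, unless said otherwise. The path crosses a saddle point 8.6 kcal/mol above the start in electronic energy. The path was traced from one starting conformer.

B: What does the free energy give?

A: The crossing costs 9.5 kcal/mol as the free energy of activation at 298 K (low modes treated after Grimme). At the transition state the total pucker of the ring comes to 0.56 Å; it is 0.58 Å in the chair and 0.74 Å in the twist-boat. The group joined through C7-C5 turns as well.

B: Where does the step finish?

A: The step ends 6.8 kcal/mol above its start in electronic energy. In free energy at 298 K the end lies at 8.1 kcal/mol against the start. The twist-boat sits behind a return barrier of 1.8 kcal/mol in electronic energy.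

B: How did the forecast do?

A: For the barrier in electronic energy the guess came to 11.0 kcal/mol, 2.4 kcal/mol too high. For end minus start in electronic energy the forecast stood at 6.5 kcal/mol, 0.3 kcal/mol too low.

B: What about the other chair?

A: The step stops before the inverted chair, which was not computed.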